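The starting molecule is an allyl vinyl ether: one carbon carries a para-chlorophenyl ring, a vinyl group and a vinyloxy group. The product is an open-chain aldehyde with an alkene next to the aryl ring.

`Clc1ccc([C@@H:8]([O:2][CH:3]=[CH2:1])[CH:4]=[CH2:7])cc1>>Clc1ccc(/[CH:8]=[CH:4]\[CH2:7][CH2:1][CH:3]=[O:2])cc1`

As drawn, C1-C7 forms and O2-C8 breaks; the reacting atoms make a ring of six at the transition state, a chair.

In e, and in the order reactant end of the path, transition state, product end, the labelled atoms bear these IAO charges, at B3LYP-D3(BJ)/def2-SVP: C1 -0.37, -0.32, -0.28; C3 0.06, 0.13, 0.27; O2 -0.33, -0.43, -0.37; C8 0.09, 0.01, -0.15; C4 -0.15, -0.17, -0.13; C7 -0.28, -0.23, -0.24.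

O2 is the ether oxygen of the drawing, placed between the vinyl carbon C3 and the benzylic carbon C8, and it ends as the oxygen of the aldehyde group. In the calculation, among the labelled atoms O2 has become more negative by 0.10 e on the way to the transition state, more than any other.

By the transition state about half of the shift in charge on the labelled atoms has taken place.

Bond by bond, the Wiberg order (IAO basis, at B3LYP-D3(BJ)/def2-SVP) at the reactant end of the path, the transition state, the product end: C1-C7 0.00, 0.27, 0.98; O2-C8 0.93, 0.40, 0.00; C3-O2 1.06, 1.37, 1.94; C8-C4 1.00, 1.32, 1.90; C1-C3 1.88, 1.55, 0.99; C4-C7 1.97, 1.60, 1.03.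

O2-C8 is the bond from the ether oxygen to the carbon that bears the chlorophenyl ring, whereas C1-C7 joins the two terminal methylene carbons of the vinyloxy and vinyl groups. The computed bond orders show that at the transition state O2-C8, which breaks, has gone through 57% of its change in bond order, the most among the bonds that form or break, and C1-C7, which forms, through 27%, the least.

In the mode that belongs to the single imaginary frequency of 368i cm-1 at the transition state, O2-C8 and C1-C7 share the stretching of the two forming and breaking bonds about evenly: 50% and 50%.

Two of the changing bonds end at the oxygen O2. Reactant end of the path, transition state, product end: in that order, the sum of the Wiberg orders of the changing bonds that end at one atom: O2 (O2-C8 and C3-O2): 1.99, 1.77, 1.94, the transition state's the lowest of the three.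

For this rearrangement of the ether to the aldehyde, the computed climb to the chair comes out as a 31.7 kcal/mol barrier in electronic energy above the reactant at its lowest located minimum at ωB97M-V/def2-TZVP//B3LYP-D3(BJ)/def2-SVP in the gas phase.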